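`[C-:9]#[O+:3].C/N=[C:1](/N)[N:6](C)O`

Look first at what is drawn. In both members carbon monoxide, `[C-]#[O+]`, meets a molecule in which C1 carries a doubly bonded methylimino nitrogen and, through a single bond, N6, which itself bears a methyl group and a hydroxy group. The amino member reads `[C-:9]#[O+:3].C/N=[C:1](/N)[N:6](C)O>>C/N=[C:1](/N)[C:9](=[O:3])[N:6](C)O`, and the hydrogen member reads `[C-:9]#[O+:3].C/N=[CH:1]\[N:6](C)O>>C/N=[CH:1]\[C:9](=[O:3])[N:6](C)O`. What has to happen between reactant and product? C9-C1 forms, N6-C9 forms, and N6-C1 breaks, so C9 is found in the product between the two atoms that were bonded in the reactant. The reacting atoms C1, C9 and N6 make a ring of three atoms at the transition state.

Where does the one change sit? It sits directly on C1, an atom that gains one bond and gives up another. The third group on C1 is an amino group in `C/N=C(/N)N(C)O` and a hydrogen in `C/N=C\N(C)O`.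

What would you say from the structures alone? The forecaster reasoned that three nitrogen atoms around C1 would feed electron density into it and spread the double bond over all of them. It reasoned that C1 would then be a poor target for the carbon end of carbon monoxide. The forecaster thought that N6 would share in this delocalisation and would have to give it up as its bond to C1 lengthens. The forecaster argued that the extra group would also take up room at the reacting carbon. With hydrogen on C1, the forecaster expected a weaker hold on N6 and an open approach for C9. The forecaster expected the hydrogen member to have the clearly lower barrier.

A word on conventions: barriers are counted from the separate reactants, each as the data set optimised it on its own; unless something else is named they are given in electronic energy, in the gas phase, at B3LYP-D3/TZVP. The energies are the RGD1 data set's own, at B3LYP-D3/TZVP; the set assigned each saddle point to its reaction with a trained classifier and reports no path followed from any of them at a DFT level; bond orders and charges are ours, at B3LYP-D3(BJ)/def2-SVP on the data set's geometries. On which member it is, the blind forecast that the hydrogen member would have the lower barrier holds: the barrier in electronic energy at B3LYP-D3/TZVP in the gas phase (above the separate reactants, each as the data set optimised it on its own) for the amino member, 56.0 kcal/mol, is higher than that for the hydrogen member, 53.8 kcal/mol. As for the size of the gap between the two barriers, the blind forecast of 6.0 kcal/mol for the gap by which the hydrogen member would lie below the other, both barriers taken in electronic energy at B3LYP-D3/TZVP in the gas phase (above the separate reactants, each as the data set optimised it on its own), came out 3.8 kcal/mol too large. Set side by side, the barrier in electronic energy at B3LYP-D3/TZVP in the gas phase (above the separate reactants, each as the data set optimised it on its own) of the amino member lies 2.2 kcal/mol above that of the hydrogen member.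

Now look at each saddle point, and note that by bond order is meant the Wiberg bond order in the IAO basis, at B3LYP-D3(BJ)/def2-SVP on the data set's geometries. The varied group stands on C1. The bond to ask about at once is the new one to that atom, C9-C1. In the calculation, the share of its change in bond order that C9-C1 has made at the transition state of the hydrogen member, 45%, is larger than that at the transition state of the amino member, 34%. What about the other bonds? Here the two members are about the same in the mean share of their change in bond order that the three forming and breaking bonds have made, the share of its change in bond order that N6-C9 has made and the share of its change in bond order that N6-C1 has made, all at the transition state. Inside the amino member, N6-C9 is further along than C9-C1 at the transition state of the amino member, and at the transition state of the amino member, C9-C1 is less advanced than N6-C1. How evenly do the bonds change? The computed answer is that the synchronicity at the transition state of the amino member, 0.81, is smaller than that at the transition state of the hydrogen member, 0.89. On position, the transition state is central in both members. For the product side, the reaction energy in electronic energy at B3LYP-D3/TZVP in the gas phase (between the molecules of the two sides, each as the data set optimised it on its own) for the amino member, -17.4 kcal/mol, is lower than that for the hydrogen member, -15.1 kcal/mol.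

Which share at the transition state goes with the barrier in this pair?

In this pair the lower barrier in electronic energy at B3LYP-D3/TZVP in the gas phase goes with the larger share of its change in bond order that C9-C1 has made at the transition state.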